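`COc1ccc(cc1)/[CH:2]=[CH:8]/C(Nc1cnccc1)=O.[CH:6]1=[CH:5]C[CH:3]=[CH:9]1.c1(C(F)(F)F)cc(NC(Nc2cc(cc(c2)C(F)(F)F)C(F)(F)F)=S)cc(C(F)(F)F)c1`

What barrier, and what lengths of the forming bonds C2-C5 and C8-C3, does the calculation give for `COc1ccc(cc1)/[CH:2]=[CH:8]/C(Nc1cnccc1)=O.[CH:6]1=[CH:5]C[CH:3]=[CH:9]1.c1(C(F)(F)F)cc(NC(Nc2cc(cc(c2)C(F)(F)F)C(F)(F)F)=S)cc(C(F)(F)F)c1>>c1c(OC)ccc([C@H:2]2[C@@H:8]([C@@H:3]3[CH:9]=[CH:6][C@H:5]2C3)C(=O)Nc2cnccc2)c1.c1c(cc(cc1NC(Nc1cc(cc(c1)C(F)(F)F)C(F)(F)F)=S)C(F)(F)F)C(F)(F)F`?

The forecaster thought that the cyclopentadiene would be the four-carbon partner and the alkene of the substrate the two-carbon partner. It reasoned that the diaryl thiourea should hold the carbonyl oxygen of the amide through two weak contacts from its hydrogens on nitrogen. That pull was expected to draw electron density out of the alkene and lower its acceptor orbital.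

The forecaster judged the alkene a weak dienophile. It reasoned that an amide should be a poorer acceptor than a ketone or an ester because its nitrogen would feed the carbonyl. The para-methoxyphenyl group on C2 was expected to push electron density into the alkene and partly cancel the activation. The forecaster argued that conjugation with the aryl ring would be partly given up as C2 pyramidalized. It concluded that the barrier should stand above that of a simple acrylate. The contacts with the thiourea were expected to return part of this cost. The forecaster assumed that the partners would lie bound together before any bond formed, so that their attraction would return nothing to the barrier.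

For the geometry, the forecaster reasoned that the carbonyl should polarize the alkene and make C2 the electrophilic site. It expected negative charge to build toward the carbonyl through C8, with the thiourea stabilizing that charge. The forecaster thought that this would favour advanced formation of C2-C5. It judged that the aryl group on C2 would moderate this bias, but it reasoned that the electronic bias should prevail. It expected C2-C5 to be the shorter forming bond and C8-C3 the longer one.

The reaction is a Diels-Alder reaction of an unsaturated carbonyl compound with a thiourea or squaramide beside it. Behind both energies and geometries stands the neural network potential OrbMol v2. The potential imitates ωB97M-V with def2-TZVPD. Energies and geometries both include a correction from a small network trained on like steps at the potential's target DFT level. Gas-phase electronic energy is meant, measured from the reactant-side minimum; in that minimum the molecules form one complex. For the substrate and the cyclopentadiene, the calculation gives a barrier that comes to 20.8 kcal/mol. The blind forecast of 21.0 kcal/mol for the barrier was 0.2 kcal/mol too high. The same step carries a -19.3 kcal/mol reaction energy, between the path's two minima, where the products lie together as one complex. One arrangement and conformer of the partners was followed, and a lower one may exist.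

Next comes the structure of the saddle point. As drawn, C2-C8 turns into a single bond, C5-C6 and C9-C3 drop to single bonds, and C6-C9 rises to a double bond. Bond orders are Wiberg values, taken from GFN2-xTB. The saddle point has a bond order of 0.35 for C2-C5 at the saddle point and a bond order of 0.28 for C8-C3. The alkene of the substrate shows a bond order of 1.40 for C2-C8. The ring of the cyclopentadiene shows a bond order of 1.44 for C5-C6, a bond order of 1.40 for C6-C9 and a bond order of 1.48 for C9-C3.

Now the lengths. The computed saddle point shows C2-C5 of length 2.13 Å at the transition state, against C2-C5 at 1.57 Å in the path's last minimum. The blind guess of 2.15 Å for C2-C5 at the saddle was 0.02 Å too long. The second forming bond appears as C8-C3 at 2.28 Å at the saddle point, against C8-C3 at 1.57 Å at the path's product end. The blind guess of 2.42 Å for C8-C3 in the transition state came out 0.14 Å too long. Not drawn is a hydrogen bond at all three points, from a hydrogen on nitrogen of the diaryl thiourea to a carbonyl oxygen. Not drawn is a hydrogen bond at the saddle point and at the end, from another hydrogen on nitrogen of the diaryl thiourea to a carbonyl oxygen. The carbonyl group on the alkene lies under the diene (endo), and the other approach is not told here.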